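Let us start with what the forecaster could see: the structures, the bonds that change, the level and the medium. What it lacked was every number of the calculation. We write the step on the board: `O=[C:8]([CH:4]=[N+:6]=[N-:5])[CH2:3]Cc1ccccc1Cl>>[N:5]#[N:6].O=[C:8]=[CH:4][CH2:3]Cc1ccccc1Cl`.

As drawn, from left to right, this step is a Wolff rearrangement.

Read the drawing with us. On the left, C8 carries the carbonyl oxygen and sits between C3 and C4, and C4 carries the chain of N6 and N5. On the right, N5 and N6 have left as dinitrogen, C3 is bonded to C4, and C8 is doubly bonded to both its oxygen and C4. Two bonds break, C3-C8 and C4-N6, and one forms, C3-C4. Further down the chain, a methylene group links C3 to a benzene ring bearing chlorine.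

The forecaster reasoned that the loss of nitrogen and the shift of C3 would happen in one concerted step. It judged the chlorinated ring too remote to take part. A primary alkyl carbon should be a middling migrating group. The forecaster expected the main cost to be breaking the carbon-nitrogen bond of a stabilised diazo system. Part of that cost should come back through the forming dinitrogen and through entropy gain at the loosening transition state. The forecaster inferred its barrier from that balance.

For the geometry, nitrogen loss should run ahead of the shift. The forecaster pictured C4-N6 largely broken and C3 roughly midway between C8 and C4. C3-C8 should be stretched past a normal single bond. C3-C4 should be well beyond its final length and still clearly engaged. With the changes spread between reactant-like and product-like values, the forecaster concluded that the transition state would be central.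

Now we turn to the calculation and take the bonds at C3 one at a time. The optimised reactant has C3-C8 at 1.52 Å at the reactant end of the path, and the saddle point has C3-C8 at 1.59 Å at the transition state. The forecast of 1.70 Å for C3-C8 was 0.11 Å too long, which counts as a hit.

Now the other bond at C3. The product end gives us C3-C4 at 1.51 Å at the product end of the path, and the saddle point gives us C3-C4 at 2.22 Å at the transition state. The forecast of 2.05 Å for C3-C4 was 0.17 Å too short.

The carbon-nitrogen bond remains, and on the board we note C4-N6 at 1.31 Å at the reactant end of the path and then C4-N6 at 2.17 Å at the transition state.

How high does this saddle point stand? Unless something else is named, an energy here is a free energy (harmonic, 1 M) at ωB97M-V/def2-TZVP on geometries from B3LYP-D3(BJ)/def2-SVP in the gas phase, and a barrier is counted from the minimum at the reactant end of the path. In the calculation, on the geometries optimised at B3LYP-D3(BJ)/def2-SVP, the saddle point's and those of the minima on both sides, the barrier in free energy (harmonic, 1 M) above the minimum at the reactant end of the path in the gas phase comes to 39.3 kcal/mol at B3LYP-D3(BJ)/def2-SVP, 32.4 kcal/mol at M06-2X/6-311+G(d,p), 36.3 kcal/mol at M06-2X/6-31G(d), 40.3 kcal/mol at ωB97X-D/def2-SVP and 29.2 kcal/mol at ωB97M-V/def2-TZVP. The blind forecast of 28.0 kcal/mol for the barrier in free energy (harmonic, 1 M) above the minimum at the reactant end of the path at ωB97M-V/def2-TZVP//B3LYP-D3(BJ)/def2-SVP in the gas phase was 1.2 kcal/mol too low, which counts as a hit.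

And the whole step, from one end of the path to the other? Here we write down a reaction energy in free energy (harmonic, 1 M) between the minima at the two ends of the path at ωB97M-V/def2-TZVP//B3LYP-D3(BJ)/def2-SVP in the gas phase that comes to -40.0 kcal/mol.

Back to the saddle point, and to how far each bond has come there. By bond order is meant the Wiberg bond order in the IAO basis, by charge the IAO charge, at B3LYP-D3(BJ)/def2-SVP. The computed structure has C3-C4 with a bond order of 0.17 at the transition state, C3-C8 with a bond order of 0.80 and C4-N6 with a bond order of 0.23. Beside them stand C8-C4 with a bond order of 1.36 and N6-N5 with a bond order of 2.95.

Let us put those on a common scale. C4-N6 stands at 83% of its change in bond order. C3-C4 stands at 17% of its change in bond order, and C3-C8 stands at 17% of its change in bond order. On average the three forming and breaking bonds stand at 39% of their change in bond order.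

The two atoms of the carbon-nitrogen bond deserve a look as well. On the board, C4 shows a charge of -0.30 e on C4 at the reactant end of the path and then a charge of -0.23 e on C4 at the transition state. Its neighbour N6 shows a charge of 0.26 e on N6 at the reactant end of the path and then a charge of 0.05 e on N6 at the transition state.

As for the sequence along the path, along the path C4-N6 changes before C3-C4, and along the path C4-N6 changes before C3-C8. The path runs in one stage. The blind forecast that the transition state would be central does not hold: the saddle point is early.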